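Let us look at what is on the board: `[CH2:4]=[N+:5]=[N-:1].CC(C)(C)[CH:9]=[C:3](C)C>>CC(C)(C)[C@@H:9]1[CH2:4][N:5]=[N:1][C:3]1(C)C`. C9 carries a tert-butyl group and one hydrogen, and its partner in the double bond, C3, carries two methyl groups. On the other molecule, C4 is a methylene end with two hydrogens, N5 holds the formal plus charge, and the terminal N1 holds the formal minus charge. Two bonds form, C4-C9 and N1-C3. C4-N5 drops to a single bond, and C9-C3 drops to a single bond. The product has a five-membered ring made of C3, C9, C4, N5 and N1, with the tert-butyl group on C9 and both methyl groups on C3.

As drawn, from left to right, this step is a 1,3-dipolar cycloaddition of a diazo compound to an alkene.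

How high is the saddle point of this step? And once we ask that, which of several correct numbers do we mean by "the barrier"? Unless something else is named, an energy here is an electronic energy at ωB97M-V/def2-TZVP on geometries from B3LYP-D3(BJ)/def2-SVP in the gas phase and a barrier is counted from the separated molecules.

We begin on the bottom rung, where the saddle point has a 19.9 kcal/mol barrier at ωB97M-V/def2-TZVP//B3LYP-D3(BJ)/def2-SVP in the gas phase, in electronic energy, above the separated molecules. The next rung holds a 21.8 kcal/mol barrier at ωB97M-V/def2-TZVP//B3LYP-D3(BJ)/def2-SVP in the gas phase, in electronic energy with zero-point energy, above the separated molecules. Then comes a 20.9 kcal/mol barrier at ωB97M-V/def2-TZVP//B3LYP-D3(BJ)/def2-SVP in the gas phase, in enthalpy, above the separated molecules. The free-energy rung holds a 33.7 kcal/mol barrier at ωB97M-V/def2-TZVP//B3LYP-D3(BJ)/def2-SVP in the gas phase, in free energy (harmonic, 1 atm), above the separated molecules. Read as a shift, at B3LYP-D3(BJ)/def2-SVP in the gas phase, free energy (harmonic, 1 atm) in place of electronic energy raises the barrier, counted from the separated molecules, by 13.8 kcal/mol. Treating the low modes after their own recipe brings us to a 34.0 kcal/mol barrier at ωB97M-V/def2-TZVP//B3LYP-D3(BJ)/def2-SVP in the gas phase, in free energy (low modes after Grimme, 1 atm), above the separated molecules.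

The standard state of a dissolved species is the fixed reference concentration at which its free energy is counted. On that footing we have a 31.8 kcal/mol barrier at ωB97M-V/def2-TZVP//B3LYP-D3(BJ)/def2-SVP in the gas phase, in free energy (harmonic, 1 M), above the separated molecules. The low-mode recipe on the same footing gives a 32.1 kcal/mol barrier at ωB97M-V/def2-TZVP//B3LYP-D3(BJ)/def2-SVP in the gas phase, in free energy (low modes after Grimme, 1 M), above the separated molecules.

Now we leave the structures alone and ask what the choice of functional and basis does to the barrier. One set of structures, the saddle point and the minima on both sides as optimised at B3LYP-D3(BJ)/def2-SVP, gives a barrier in electronic energy above the separated molecules in the gas phase of 16.0 kcal/mol at B3LYP-D3(BJ)/def2-SVP, 15.7 kcal/mol at PBE0-D3(BJ)/def2-SVP, 19.6 kcal/mol at ωB97X-D/6-311+G(d,p), 19.4 kcal/mol at ωB97X-D/def2-SVP and 19.9 kcal/mol at ωB97M-V/def2-TZVP. Let us take each one against the level of the geometries. For the first pair, from B3LYP-D3(BJ)/def2-SVP to PBE0-D3(BJ)/def2-SVP//B3LYP-D3(BJ)/def2-SVP the barrier, counted from the separated molecules, moves by 0.3 kcal/mol: the two values count as about the same; both barriers are in electronic energy in the gas phase. Going on down the board, from B3LYP-D3(BJ)/def2-SVP to ωB97X-D/def2-SVP//B3LYP-D3(BJ)/def2-SVP the barrier, counted from the separated molecules, rises by 3.4 kcal/mol; both barriers are in electronic energy in the gas phase. The last comparison runs the same way: from B3LYP-D3(BJ)/def2-SVP to ωB97X-D/6-311+G(d,p)//B3LYP-D3(BJ)/def2-SVP the barrier, counted from the separated molecules, rises by 3.6 kcal/mol; both barriers are in electronic energy in the gas phase.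

Where does the step lead? The path ends at the ring `CC(C)(C)[C@@H]1CN=NC1(C)C`.

The step has a reaction energy of -25.8 kcal/mol at B3LYP-D3(BJ)/def2-SVP in the gas phase, in electronic energy, between the minima at the two ends of the path.

The same step has a reaction energy of -33.6 kcal/mol at ωB97M-V/def2-TZVP//B3LYP-D3(BJ)/def2-SVP in the gas phase, in electronic energy, between the minima at the two ends of the path.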